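`[N-:6]=[N+:2]=[O:1].CC(C)(C)[CH:7]=[CH2:3]>>CC(C)(C)[C@H:7]1[O:1][N:2]=[N:6][CH2:3]1`

`[N-:6]=[N+:2]=[O:1].CC(C)O[CH:7]=[CH2:3]>>CC(C)O[C@@H:7]1[O:1][N:2]=[N:6][CH2:3]1`

The two reactions shown share their class: either one, taken from left to right as drawn, is a 1,3-dipolar cycloaddition of nitrous oxide to an alkene.

Both members start from the same nitrous oxide, a chain of N6, N2 and O1, and both use the same two alkene carbons, C7 and the methylene end C3. The left-hand side of each reaction holds two separate molecules, nitrous oxide and the alkene; the right-hand side holds one molecule, a ring of five atoms running O1, N2, N6, C3, C7. Two bonds form in both members: O1-C7 and N6-C3. No bond is lost outright, but as drawn O1-N2 drops to a single bond and C7-C3 drops to a single bond. The one group that changes is the one on C7: the tert-butyl member has a tert-butyl group there, and the isopropoxy member has an isopropoxy group, joined through its oxygen. On both sides the group sits directly on C7, an atom whose bonds change. In the ring, C7 is the carbon bonded to O1.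

A difference of 1.0 kcal/mol or less is too close to call; above that, the lower reaction energy is the more negative or less positive one; what is compared throughout is the electronic reaction energy in the gas phase; one definition serves both members: right-hand side less left-hand side, taken between the separate, relaxed molecules of the two sides; at neither level is a structure relaxed again: reactants and products stand as optimised at B3LYP-D3(BJ)/def2-SVP.

The tert-butyl member has a reaction energy of -5.8 kcal/mol at B3LYP/def2-SVP, the isopropoxy member one of -7.8 kcal/mol; the difference comes to 2.0 kcal/mol, and the lower value belongs to the isopropoxy member.

At B3LYP-D3(BJ)/def2-SVP, -10.6 kcal/mol is computed as the reaction energy of the tert-butyl member, -10.9 kcal/mol as that of the isopropoxy member, 0.3 kcal/mol from each other: no lower member is named.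

The isopropoxy member's reaction energy less the tert-butyl member's equals the energy of an exchange on paper, in which the isopropoxy member's reaction runs forwards and the tert-butyl member's backwards.

From B3LYP/def2-SVP to B3LYP-D3(BJ)/def2-SVP, -4.8 kcal/mol is the shift of the tert-butyl member's reaction energy and -3.1 kcal/mol that of the isopropoxy member's; with its sign, the difference is -2.0 kcal/mol before and -0.3 kcal/mol after the change, 1.7 kcal/mol apart.

Within the class (245 counted pairs from 216 reactions), 0.5 kcal/mol is the median size of a difference's change, 4.9 kcal/mol that of a reaction energy's shift; in eight pairs out of ten the change is 0.9 kcal/mol or less; for the 181 pairs that can be ranked at B3LYP/def2-SVP, the ranking at B3LYP-D3(BJ)/def2-SVP is the same in 165, reversed in none and too close to call in 16; this pair is one of the pairs counted for the class.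

For one more pair from the class, take the difference at B3LYP-D3(BJ)/def2-SVP to be its value at B3LYP/def2-SVP: within 0.9 kcal/mol of that value eight times out of ten; the ranking is kept in 165 of 181 ranked pairs; a difference changes by 0.5 kcal/mol in the median, a reaction energy on its own shifts by 4.9 kcal/mol: at least twice as much; whether either level is right in itself, these counts do not say.

This pair: a change of 1.7 kcal/mol in the difference, outside the 0.9 kcal/mol that covers eight pairs in ten; the ranking that can be given at B3LYP/def2-SVP, with the isopropoxy member lower, is too close to call at B3LYP-D3(BJ)/def2-SVP.

How often such an estimate holds was counted on some computed cases of the class; for further cases it may hold less often.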